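Note to self: both paths start from the same pair, `O=[C:8]=[C:3](Cl)Cl` and `CC(C)C[C:6]#[C:1]C(F)(F)F`, and both end in a four-membered ring of carbons. On the ketene side, C8 is the carbonyl carbon and keeps its oxygen, while C3 carries the two chlorines. On the alkyne side, C6 carries the isobutyl group and C1 the trifluoromethyl group. Each path joins the two molecules through two new carbon-carbon bonds. In both products C3-C8 drops to a single bond, and C6-C1 is drawn triple in the alkyne and double in the ring.

The fork lies in the pairing of these four atoms. On the lighter-group carbon to carbonyl carbon path, C8-C6 forms and C3-C1 forms, giving `CC(C)C[C:6]1=[C:1](C(F)(F)F)[C:3](Cl)(Cl)[C:8]1=O`. In that ring the carbonyl carbon is bonded to the carbon with the isobutyl group, and the dichlorinated carbon to the carbon with the trifluoromethyl group. On the heavier-group carbon to carbonyl carbon path, C8-C1 forms and C3-C6 forms, giving `CC(C)CC1=C(C(F)(F)F)C(=O)C1(Cl)Cl`. There the two alkyne carbons have swapped partners, and the carbonyl carbon is bonded to the carbon with the trifluoromethyl group.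

Questions to carry along. Do the two new bonds grow in step at each transition state, and if they differ, which one has come further? How high is each barrier? What do the two transition states look like side by side, atom by atom?

For the bonds and atoms, by bond order is meant the Wiberg bond order in the IAO basis, by charge the IAO charge, at B3LYP-D3(BJ)/def2-SVP.

Start with the path that pairs C8 with C6. Here C8-C6 has covered 52% of the way to its product bond order at the transition state of the lighter-group carbon to carbonyl carbon path, and C3-C1 has covered 13% of the way to its product bond order. Put as a plain statement, at the transition state of the lighter-group carbon to carbonyl carbon path, C8-C6 is further along than C3-C1. The two alkyne carbons at this saddle point show C6 with a charge of 0.06 e at the transition state of the lighter-group carbon to carbonyl carbon path and C1 with a charge of -0.03 e.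

Now the path that pairs C8 with C1, asking the same things. In the calculation, C8-C1 has covered 40% of the way to its product bond order at the transition state of the heavier-group carbon to carbonyl carbon path, and C3-C6 has covered 7% of the way to its product bond order. Again the two new bonds can be set against each other: at the transition state of the heavier-group carbon to carbonyl carbon path, C3-C6 is less advanced than C8-C1. The alkyne carbons at this saddle point are C6 with a charge of 0.14 e at the transition state of the heavier-group carbon to carbonyl carbon path and C1 with a charge of -0.10 e. On where each saddle point stands along its path, the transition state is early in both paths.

Next come the heights, and with them the terms for every energy in these notes: here the level is ωB97M-V/def2-TZVP//B3LYP-D3(BJ)/def2-SVP in the gas phase, energies are told in electronic energy and a barrier is measured from the separated molecules, save where something else is named. Setting the two paths next to each other, from the heavier-group carbon to carbonyl carbon path to the lighter-group carbon to carbonyl carbon path the barrier in electronic energy above the separated molecules at ωB97M-V/def2-TZVP//B3LYP-D3(BJ)/def2-SVP in the gas phase goes up by 8.0 kcal/mol, from 15.0 kcal/mol to 23.0 kcal/mol. The verdict from these barriers is that the heavier-group carbon to carbonyl carbon path is favoured over the lighter-group carbon to carbonyl carbon path, of the paths computed.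

What about the two ring products? Comparing them, the reaction energy in electronic energy between the separate, relaxed molecules of the two sides at ωB97M-V/def2-TZVP//B3LYP-D3(BJ)/def2-SVP in the gas phase on the heavier-group carbon to carbonyl carbon path, -58.1 kcal/mol, is lower than that on the lighter-group carbon to carbonyl carbon path, -56.1 kcal/mol.

Back to the saddle points and the ketene atoms, one at a time. Take the carbon with the chlorines: the charge on C3 at the transition state of the lighter-group carbon to carbonyl carbon path, -0.18 e, is more positive than that at the transition state of the heavier-group carbon to carbonyl carbon path, -0.21 e. Then the carbonyl carbon: the charge on C8 at the transition state of the heavier-group carbon to carbonyl carbon path, 0.32 e, and that at the transition state of the lighter-group carbon to carbonyl carbon path, 0.31 e, are about the same.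

Last entry, to set beside the gap noted above: the barrier in electronic energy above the separated molecules at B3LYP-D3(BJ)/def2-SVP in the gas phase on the lighter-group carbon to carbonyl carbon path, 14.8 kcal/mol, is higher than that on the heavier-group carbon to carbonyl carbon path, 8.4 kcal/mol.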